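Starting with the groups at the reacting atoms, as drawn: `C[N-:8][N+:1]#[C:3]C(F)(F)F.C[C:6]#[C:5]CO>>C[n:8]1[n:1][c:3](C(F)(F)F)[c:5](CO)[c:6]1C`. On the left, `C[N-:8][N+:1]#[C:3]C(F)(F)F` carries a methyl group on N8 and a trifluoromethyl group on C3. N8 has the formal negative charge and its neighbour N1 the formal positive charge, and a triple bond joins N1 to C3. The other molecule, `C[C:6]#[C:5]CO`, has its triple bond between C5 and C6, with a methyl group on C6 and a hydroxymethyl group on C5. On the right stands a single molecule, `C[n:8]1[n:1][c:3](C(F)(F)F)[c:5](CO)[c:6]1C`, a pyrazole: a ring of five atoms in the order N8, N1, C3, C5, C6, with no formal charge on either nitrogen. As drawn, from left to right, this step is a 1,3-dipolar cycloaddition of a nitrile imine to an alkyne. Two bonds form. C3-C5 is a new bond between the carbon bearing the trifluoromethyl group and the carbon bearing the hydroxymethyl group. N8-C6 is a new bond between the nitrogen and carbon that each bear a methyl group, and it closes the ring. Every atom of both reactants stands in the product. C3-N1 and C5-C6 are each drawn triple on the left; with localised bonds in the ring, each is a double bond on the right. N1 bears no group, and its ring neighbours are N8 and C3. By reaction energy is meant the difference between the separate, relaxed molecules of the two sides; the comparison is of electronic energies in the gas phase; both levels are run on one set of geometries, from B3LYP-D3(BJ)/def2-SVP. The reaction energy of this step is -117.4 kcal/mol at B3LYP-D3(BJ)/def2-SVP, -107.3 kcal/mol at B3LYP-D3(BJ)/def2-TZVP; the shift is +10.1 kcal/mol. For this class (384 counted steps), the median shift is +8.7 kcal/mol and eight of ten fall between +7.9 kcal/mol and +10.2 kcal/mol; this step is among those counted and lies inside that span. As to a further step of the class, the estimate of the reaction energy at B3LYP-D3(BJ)/def2-TZVP is the value at B3LYP-D3(BJ)/def2-SVP plus 8.7 kcal/mol, usually to within 1.5 kcal/mol, that span's farthest reach from its median; the margin tells how well the one level can stand in for the other in this class, not how accurate either is. Worked on this step, -117.4 kcal/mol plus 8.7 kcal/mol makes -108.7 kcal/mol, against -107.3 kcal/mol at B3LYP-D3(BJ)/def2-TZVP; the difference, 1.4 kcal/mol, is inside the margin.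

How often such an estimate holds was counted on some computed cases of the class; for further cases it may hold less often.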